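`C[C:9](=[O:2])[C:5](c1ccccn1)=[C:10]=[O:7].C[C:3]#[CH:4]`

Question: which bonds change when the alpha-oxoketene and the alkyne of this step react, and how large is the barrier of the step?

The structures as drawn put an acetyl group and a pyridine ring next to the ketene carbon C10, and a methyl group on the alkyne carbon C3: `C[C:9](=[O:2])[C:5](c1ccccn1)=[C:10]=[O:7].C[C:3]#[CH:4]>>C[c:9]1[o:2][cH:4][c:3](C)[c:10](=[O:7])[c:5]1-c1ccccn1`. As drawn, from left to right, this step is a [4+2] cycloaddition of an alpha-oxoketene with an alkyne to a 4H-pyran-4-one.

The oxoketene, `C[C:9](=[O:2])[C:5](=[C:10]=[O:7])c1ccccn1`, is built around C5. This carbon is doubly bonded to C10, and C10 is doubly bonded to O7, and these three atoms form the ketene unit. C5 also carries the acetyl group through a single bond to its carbonyl carbon C9; C9 is doubly bonded to O2 and bears a methyl group. The pyridine ring on C5 is joined through the ring carbon next to the ring nitrogen. The alkyne, `[CH:4]#[C:3]C`, is propyne: C3 and C4 are joined by a triple bond, C3 bears the methyl group and C4 bears a hydrogen atom.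

Two bonds form. O2-C4 is a new bond from the carbonyl oxygen to the alkyne carbon with the hydrogen atom, and C10-C3 is a new bond from the ketene carbon to the alkyne carbon with the methyl group. C9-C5 rises to a double bond, O2-C9 drops to a single bond, C5-C10 drops to a single bond, and C4-C3 drops to a double bond.

In the product, `C[c:9]1[o:2][cH:4][c:3](C)[c:10](=[O:7])[c:5]1-c1ccccn1`, the new ring has six members, and O2 is its ring oxygen. C4 keeps its hydrogen atom, C3 and C9 keep their methyl groups and C5 keeps the pyridine ring, while C10 now stands between C3 and C5 and bears O7 as a ring carbonyl oxygen.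

The geometries come from B3LYP-D3(BJ)/def2-SVP; the barriers, electronic energies in the gas phase, count from the separated molecules. -6.8 kcal/mol: by so much this step's barrier moves from B3LYP/def2-SVP, 27.9 kcal/mol, to B3LYP-D3(BJ)/def2-SVP, 21.1 kcal/mol. For that change the class's median is -5.9 kcal/mol over 47 steps computed alike; eight of ten lie between -7.9 kcal/mol and -5.5 kcal/mol; this step lies inside that span. What to allow for on a next step of this class computed alike: 2.0 kcal/mol around the barrier at B3LYP/def2-SVP with the class's median added, as in eight of ten or more of these steps. On this step itself 27.9 kcal/mol with the median added gives 22.0 kcal/mol, 0.9 kcal/mol from the 21.1 kcal/mol at B3LYP-D3(BJ)/def2-SVP: within that allowance.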